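`O=[C:1]1[CH2:3][CH:8]=[C:4]1c1cccnc1`

Notes to self, starting from the drawing. The reactant is a four-membered ring that holds a ketone. C1 is the carbonyl carbon, double-bonded to its oxygen, with C3 and C4 as its ring neighbours. C3 is a methylene group, joined to C1 on one side and to C8 on the other. C8 carries one hydrogen and is double-bonded to C4. C4 carries a pyridine ring, joined through a carbon one atom removed from the ring nitrogen.

The reaction as drawn: `O=[C:1]1[CH2:3][CH:8]=[C:4]1c1cccnc1>>O=[C:1]=[C:4](c1cccnc1)[CH:8]=[CH2:3]`.

The step drawn here, read from left to right, is an electrocyclic ring opening of a cyclobutenone to a vinylketene.

Reading the two sides against each other, C1-C3 breaks. C1-C4 rises to a double bond, so C1 ends with double bonds to both the oxygen and C4. C8-C3 rises to a double bond, so C3 becomes a methylene end. C4-C8 drops to a single bond. The pyridine ring is drawn alike on both sides, and it stays on C4. The carbon-oxygen bond is drawn double on both sides too.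

The path has a single stage. Conventions for these notes: the level is B3LYP-D3(BJ)/def2-SVP in the gas phase, the energies are given in electronic energy and a barrier is counted from the minimum at the reactant end of the path, unless something else is named. Also, by bond order is meant the Wiberg bond order in the IAO basis.

On the climb, the bond to watch is C1-C3: the point at 48% of the stretch of the path in which the bonds change has an electronic energy at B3LYP-D3(BJ)/def2-SVP in the gas phase of 25.9 kcal/mol above the minimum at the reactant end of the path, with 2.05 Å for C1-C3 (bond order 0.52).

At what place on the path is C1-C3 half changed? C1-C3 is half changed at 51% of the stretch of the path in which the bonds change.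

Where does the transition state lie? The transition state comes at 54% of that stretch.

How high does it stand? The climb comes out as a 26.4 kcal/mol barrier above the minimum at the reactant end of the path, in electronic energy at B3LYP-D3(BJ)/def2-SVP in the gas phase. Beside it, the calculation has a 29.1 kcal/mol barrier above the minimum at the reactant end of the path, in electronic energy at ωB97M-V/def2-TZVP//B3LYP-D3(BJ)/def2-SVP in the gas phase.

How far has C1-C3 gone in bond order at the transition state? At the transition state the breaking bond stands at 55% of its change in bond order; under 40% counts as early and over 60% as late, so it is central; the per cent of the stretch measures something else, the place on the way.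

Then, beyond the transition state, the bond to read is C1-C3 again: the point at 96% of the stretch of the path in which the bonds change has an electronic energy at B3LYP-D3(BJ)/def2-SVP in the gas phase of 13.2 kcal/mol above the minimum at the reactant end of the path, with 2.45 Å for C1-C3 (bond order 0.11).

The path goes on beyond the point at 96% of that stretch: the energy there is still 11.4 kcal/mol above the minimum at the product end of the path. The calculation gives a reaction energy of 1.8 kcal/mol between the minima at the two ends of the path, in electronic energy at B3LYP-D3(BJ)/def2-SVP in the gas phase.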